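Let us put the step on the board: `CCOC(=O)[C:6]1=[C:5](C)[CH2:9][C:2](=[O:8])[CH2:7]1>>CCOC(=O)[C:6]([C:5](C)=[CH2:9])=[CH2:7].[C-:2]#[O+:8]`. The reactant is a five-membered ring. C2 carries O8, C6 carries the ester group and C5 carries the methyl group. Two bonds have to break, C9-C2 and C7-C2, and that lets C2 leave with O8 as carbon monoxide. In the same step C9-C5 rises to a double bond, C6-C7 rises to a double bond, C5-C6 drops to a single bond, and C2-O8 rises to the triple bond drawn on the right. As drawn, from left to right, this step is a cheletropic loss of carbon monoxide from a cyclic ketone to a diene.

So one molecule goes to two. How high is the saddle point between these two ends? What do we mean by the barrier, and how far does its number move when we change the kind of energy or the place we count from?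

The level is ωB97M-V/def2-TZVP//B3LYP-D3(BJ)/def2-SVP in the gas phase and the energies are given in electronic energy, unless something else is named; a barrier is counted from the reactant at its lowest located minimum.

We begin with the bare electronic energy. The saddle point of this step stands at a barrier of 57.7 kcal/mol in electronic energy above the reactant at its lowest located minimum at ωB97M-V/def2-TZVP//B3LYP-D3(BJ)/def2-SVP in the gas phase.

Now we walk along the kinds of energy, one at a time, and keep the same saddle point in view. The vibrations at their zero point come in next. With them we write a barrier of 55.6 kcal/mol in electronic energy with zero-point energy above the reactant at its lowest located minimum at ωB97M-V/def2-TZVP//B3LYP-D3(BJ)/def2-SVP in the gas phase. Going from electronic energy to electronic energy with zero-point energy at B3LYP-D3(BJ)/def2-SVP in the gas phase lowers the barrier, counted from the reactant at its lowest located minimum, by 2.1 kcal/mol.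

Enthalpy is the next rung. Here we write a barrier of 55.9 kcal/mol in enthalpy above the reactant at its lowest located minimum at ωB97M-V/def2-TZVP//B3LYP-D3(BJ)/def2-SVP in the gas phase. Going from electronic energy to enthalpy at B3LYP-D3(BJ)/def2-SVP in the gas phase lowers the barrier, counted from the reactant at its lowest located minimum, by 1.9 kcal/mol.

The free energy of activation is the difference in free energy between the transition state and the reactant, the quantity that enters the rate of a step through transition state theory. The harmonic treatment of the vibrations comes up now. On the board goes a barrier of 55.4 kcal/mol in free energy (harmonic, 1 atm) above the reactant at its lowest located minimum at ωB97M-V/def2-TZVP//B3LYP-D3(BJ)/def2-SVP in the gas phase. Going from electronic energy to free energy (harmonic, 1 atm) at B3LYP-D3(BJ)/def2-SVP in the gas phase lowers the barrier, counted from the reactant at its lowest located minimum, by 2.4 kcal/mol.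

What about the low modes? Treated apart, they give a barrier of 55.5 kcal/mol in free energy (low modes after Grimme, 1 atm) above the reactant at its lowest located minimum at ωB97M-V/def2-TZVP//B3LYP-D3(BJ)/def2-SVP in the gas phase. Going from electronic energy to free energy (low modes after Grimme, 1 atm) at B3LYP-D3(BJ)/def2-SVP in the gas phase lowers the barrier, counted from the reactant at its lowest located minimum, by 2.3 kcal/mol.

And what does the choice of standard state do? We note a barrier of 55.4 kcal/mol in free energy (harmonic, 1 M) above the reactant at its lowest located minimum at ωB97M-V/def2-TZVP//B3LYP-D3(BJ)/def2-SVP in the gas phase. With the low modes treated apart, we note a barrier of 55.5 kcal/mol in free energy (low modes after Grimme, 1 M) above the reactant at its lowest located minimum at ωB97M-V/def2-TZVP//B3LYP-D3(BJ)/def2-SVP in the gas phase.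

From where are we counting? Every barrier so far stands on the reactant at its lowest located minimum. The path of the step has a minimum at its own reactant end, and that is a starting point too, so we go back to the bare electronic energy for it. Here we have a barrier of 57.7 kcal/mol in electronic energy above the minimum at the reactant end of the path at ωB97M-V/def2-TZVP//B3LYP-D3(BJ)/def2-SVP in the gas phase.

Where does the step lead, once carbon monoxide has left the ring? We write down a reaction energy in electronic energy between the minima at the two ends of the path at ωB97M-V/def2-TZVP//B3LYP-D3(BJ)/def2-SVP in the gas phase that comes to 28.0 kcal/mol. Beside it goes a reaction energy in electronic energy between the minima at the two ends of the path at B3LYP-D3(BJ)/def2-SVP in the gas phase that comes to 33.3 kcal/mol.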